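How does `C[C-:7]([CH:2]=[CH2:3])[N+:5](c1ccc(Br)cc1)=[CH2:8]>>C[C:7]1=[CH:2][CH2:3][CH2:8][N:5]1c1ccc(Br)cc1` run, bond by bond, and how high is its barrier? One new bond has to form, C8-C3, and no bond breaks. In the drawing, C7-C2 rises to a double bond, while N5-C8 and C2-C3 each drop to a single bond. As drawn, from left to right, this step is a 1,5-electrocyclisation of a C-vinyl azomethine ylide. C7 carries a methyl group besides the vinyl arm, N5 carries a bromophenyl group, and C8 and C3 are the two methylene ends that meet. The product `CC1=CCCN1c1ccc(Br)cc1` holds a five-membered ring.

By bond order is meant the Wiberg bond order in the IAO basis, by charge the IAO charge, at B3LYP-D3(BJ)/def2-SVP. The open questions are these: how long is C8-C3 at the transition state, how far has it come, what has happened to the other bonds of the chain, and do the charges on the two closing carbons move? The optimised saddle point has a C8-C3 distance of 2.51 Å at the transition state, against a C8-C3 distance of 1.54 Å at the product end of the path. That contact carries a bond order of 0.40 for C8-C3 at the transition state. C8-C3 has covered 27% of the way to its product bond order. The chain around it shows a bond order of 1.45 for C7-C2, a bond order of 1.27 for N5-C8 and a bond order of 1.49 for C2-C3. On the charges, the calculation places C8 with a charge of -0.34 e at the reactant end of the path, and then C8 with a charge of -0.27 e at the transition state. Its partner is C3 with a charge of -0.35 e at the reactant end of the path, and then C3 with a charge of -0.34 e at the transition state. This is an early transition state, and the path has a single stage.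

Now the energy: how high is the climb from the open reactant, and where does the step end? Unless the sentence names something else, read every energy as free energy (harmonic, 1 atm) at ωB97M-V/def2-TZVP on geometries from B3LYP-D3(BJ)/def2-SVP in the gas phase and every barrier as measured from the reactant at its lowest located minimum. The calculation gives a barrier of 10.9 kcal/mol at ωB97M-V/def2-TZVP//B3LYP-D3(BJ)/def2-SVP in the gas phase, in free energy (harmonic, 1 atm), above the reactant at its lowest located minimum. Does a continuum medium move that value? At B3LYP-D3(BJ)/def2-SVP, in electronic energy, the SMD (solvation model based on density) continuum model of acetonitrile in place of the gas phase moves the barrier, counted from the reactant at its lowest located minimum, by 0.2 kcal/mol: the two values count as about the same. The step ends with a reaction energy of -43.4 kcal/mol at ωB97M-V/def2-TZVP//B3LYP-D3(BJ)/def2-SVP in the gas phase, in free energy (harmonic, 1 atm), between the reactant and the product, each at its lowest located minimum.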